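How far along its path does the saddle point of this step lie, and does the step go with its class in that respect?

In `C=C[C:7]([CH:4]=[CH2:3])=[O:1].C1C[CH:9]=[CH:6]1>>C=C[C:7]1=[CH:4][CH2:3][C@H:6]2CC[C@H:9]2[O:1]1`, the groups at the reacting atoms can be read straight off the drawing. C7 is a carbonyl carbon: it bears O1 by a double bond, the labelled vinyl group through C4, and a further vinyl group whose atoms carry no labels. O1 is bonded to C7 alone. C4 bears one hydrogen and stands next to the carbonyl carbon. C3, at the end of that vinyl group, is a methylene end with two hydrogens. In the other partner, C6 and C9 are the two alkene carbons of a four-membered ring. Each bears one hydrogen and one ring methylene group, and the two methylene groups are bonded to each other. Neither alkene carbon carries a substituent outside the ring.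

As drawn, from left to right, this step is a hetero-Diels-Alder reaction of a heterodiene with an alkene.

The heterodiene is divinyl ketone, `C=C[C:7](=[O:1])[CH:4]=[CH2:3]`, and its four reacting atoms are O1, C7, C4 and C3. The alkene is cyclobutene, `[CH:9]1=[CH:6]CC1`, and its two reacting atoms are C6 and C9. Two bonds form: C3-C6 joins the methylene end of the heterodiene to one alkene carbon, and O1-C9 joins the carbonyl oxygen to the other. C3-C4, C7-O1 and C6-C9, each double as drawn, each drop to a single bond. C4-C7 rises to a double bond. No bond breaks in this step. The further vinyl group stays on C7.

The product, `C=C[C:7]1=[CH:4][CH2:3][C@H:6]2CC[C@H:9]2[O:1]1`, holds a six-membered ring made of O1, C7, C4, C3, C6 and C9. This ring shares C6-C9 with the four-membered ring that comes from cyclobutene. C6 and C9 are drawn as stereocentres in the product. At the saddle point the reacting atoms form a ring of six atoms, and the shape is exo.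

A bond's progress is the share made of its change in Wiberg bond order from end to end of the path; the energies, electronic, in the gas phase, at B3LYP-D3(BJ)/def2-SVP, count from the complex of the two partners. The barrier comes to 18.9 kcal/mol, the reaction energy to -32.8 kcal/mol. The saddle point in numbers: C3-C6 2.09 Å (bond order 0.42) and O1-C9 2.17 Å (bond order 0.27). The 165 steps of its class, computed alike, have a median of 35% for how far the two forming bonds have come at the saddle point, and eight of ten lie between 28% and 42%; here it is 35% on the mean: this step lies inside that span. Halved at the median of their reaction energies, -29.0 kcal/mol, these steps show a median of 30% at the saddle points of the more downhill half and of 39% in the other half: in this class the bonds have come less far at the saddle points of the more downhill steps; this step is of the more downhill half. Its class beside two others computed alike, in the order of their median reaction energies; each gives that median and the median of how far the bonds have come at the saddle points: 145 steps of the kind a 1,3-dipolar cycloaddition of an azide to an alkyne: -66.6 kcal/mol, 22%; this step's own class, 165 steps: -29.0 kcal/mol, 35%; 128 steps of the kind a loss of dihydrogen from a five-membered ring (a 1,4-elimination across the ring): +10.1 kcal/mol, 47%. In 63 of every 100 steps of this step's class the bond that stands in C3-C6's place is further along at the saddle point than the one in O1-C9's, in 0 the other way round; in 37 the two are level or no call can be made; for this step no call can be made. Within 7 points of the median of this step's class: there lie eight of ten or more of its steps, and so much a next step of the class has to allow for; less far the more downhill that next step is.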